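Look at the groups around the reacting atoms in `C[Si](C)(C)[C:6]([CH:4]=[CH2:2])=[N+:1]=[N-:3]>>C[Si](C)(C)[C:6]1=[CH:4][CH2:2][N:3]=[N:1]1`. What do you find on C6? The trimethylsilyl group, and a bond to N1 of the diazo unit, whose terminal atom is N3. N1 bears a formal plus charge and N3 a formal minus charge. Next to C6 stands the vinyl group, with one hydrogen on C4 and C2 as its methylene end. The step drawn here, read from left to right, is a 1,5-electrocyclisation of a vinyldiazo compound to a 3H-pyrazole. Which bond is new? C2-N3 forms, and this joins the two ends of the chain C2, C4, C6, N1, N3. What happens to the others? C2-C4 drops to a single bond, C4-C6 rises to a double bond and C6-N1 drops to a single bond. You now have a five-membered ring in which C2 bears N3, and both formal charges are gone. Geometries from B3LYP-D3(BJ)/def2-SVP; on them electronic energies in the gas phase, barriers from the reactant at its lowest located minimum. The barrier of this step: 29.1 kcal/mol at B3LYP/def2-SVP; 29.0 kcal/mol at B3LYP-D3(BJ)/def2-SVP; the move, -0.1 kcal/mol. Of its class 65 steps are computed alike: for them that move has a median of -0.3 kcal/mol, and eight of ten lie between -0.7 kcal/mol and -0.1 kcal/mol: this step lies at the upper edge of that span. The class's median move is small, -0.3 kcal/mol, so it is the allowance that counts; take the barrier at B3LYP/def2-SVP of a next step computed alike and add the median of its class; the barrier at B3LYP-D3(BJ)/def2-SVP should lie within 0.4 kcal/mol of that: the sum lay that near in eight of ten or more of the steps counted. If nothing is added, this step's barrier at B3LYP/def2-SVP is 0.1 kcal/mol off the one at B3LYP-D3(BJ)/def2-SVP; the class's median added gives a sum of 28.8 kcal/mol, 0.2 kcal/mol away: within the allowance; on this step the median added makes the miss larger, not smaller. This step is one of the 65 steps counted.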